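The forecaster thought first of a four-centre exchange squeezed into one kite-shaped arrangement, and it expected poor overlap for moving a hydrogen onto a departing carbon. Worth writing down what the drawings say before going on. The ketone `C[C:3](=O)[CH:9](C)C` carries an isopropyl group on its carbonyl carbon, and the other molecule is `[NH3:6]`. To reach `C[C:3]([NH2:6])=O` and `C[CH2:9]C`, C3-N6 forms, C9-H6 forms, H6-N6 breaks and C9-C3 breaks. The reacting atoms C3, N6, H6 and C9 make a ring of four atoms at the transition state. For naming: partner A is `[NH3:6]`, which bears H6 and N6, and partner B is `C[C:3](=O)[CH:9](C)C`, which bears C3 and C9.

The rest of the reasoning, kept short. The forecaster reasoned that the carbon-carbon bond to be cut is strong and nonpolar. It thought that C9 could do nothing to stabilise the carbanion-like character it would have to take on, and that its two methyl groups would make this worse by pushing electron density onto it. Some help was expected from the carbonyl oxygen, since the nitrogen lone pair could start building amide conjugation as the new bond to nitrogen grows. The forecaster judged ammonia an ordinary nucleophile with nothing present to shuttle the proton, so the barrier should be very high. Because the cost was thought to lie in cutting the carbon-carbon bond and in the awkward hydrogen transfer, the forecaster concluded that the saddle point would come late. The new bond to nitrogen should then be close to its length in the amide, and the breaking carbon-carbon bond should be stretched well past its normal length.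

Now the geometry. C3-N6 goes toward C3-N6 measuring 1.37 Å at the product end of the path, and the optimised saddle point has C3-N6 measuring 1.62 Å at the transition state. The forecast of 1.55 Å for C3-N6 was 0.07 Å too short, which counts as a hit. The carbon-carbon bond of the ring has C9-C3 measuring 1.53 Å at the reactant end of the path, and at the saddle point I find C9-C3 measuring 2.17 Å at the transition state. On that stretch, the forecast of 2.05 Å for C9-C3 was 0.12 Å too short, which counts as a hit. For the hydrogen, the same structure has H6-N6 measuring 1.18 Å and C9-H6 measuring 1.55 Å.

Next question: how far has each bond come? A note on definitions: the charges are IAO charges and the bond orders are of Wiberg's kind, in the IAO basis, at B3LYP-D3(BJ)/def2-SVP. For the two heavy-atom bonds, C3-N6 has made 59% of its change in bond order at the transition state and C9-C3 has made 63% of its change in bond order. For the two bonds to hydrogen, H6-N6 has made 42% of its change in bond order and C9-H6 has made 25% of its change in bond order. Over the whole ring, the four forming and breaking bonds have made 47% of their change in bond order on average. As to where the saddle point sits, the blind forecast that the transition state would be late does not hold: the transition state is central.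

Last, the energies. Convention for these notes: what follows is electronic energy at ωB97M-V/def2-TZVP on geometries from B3LYP-D3(BJ)/def2-SVP in the gas phase wherever nothing else is named, with each barrier counted from the complex of the two partners. The step ends with a reaction energy in electronic energy between the minima at the two ends of the path at ωB97M-V/def2-TZVP//B3LYP-D3(BJ)/def2-SVP in the gas phase that comes to -7.7 kcal/mol. Two other functionals for reference: the geometry level itself yields a 69.5 kcal/mol barrier in electronic energy above the complex of the two partners at B3LYP-D3(BJ)/def2-SVP in the gas phase. A second check comes out as a 75.0 kcal/mol barrier in electronic energy above the complex of the two partners at M06-2X/def2-TZVP//B3LYP-D3(BJ)/def2-SVP in the gas phase. The number to remember is a 75.8 kcal/mol barrier in electronic energy above the complex of the two partners at ωB97M-V/def2-TZVP//B3LYP-D3(BJ)/def2-SVP in the gas phase. The blind forecast of 72.0 kcal/mol for the barrier in electronic energy above the complex of the two partners at ωB97M-V/def2-TZVP//B3LYP-D3(BJ)/def2-SVP in the gas phase was 3.8 kcal/mol too low.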